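Which groups sit at the reacting atoms of `C1C[C:8](=[CH2:5])[C:3]1=[CH2:9].C/[N:2]=[CH:4]/C1CC1>>C[N:2]1[CH2:5][C:8]2=[C:3](CC2)[CH2:9][C@@H:4]1C1CC1`? C8 and C3 are neighbours in a four-membered ring, and each carries a methylene end: C5 on C8 and C9 on C3. In the imine, N2 bears a methyl group, while C4 bears a cyclopropyl group and one hydrogen.

What has to change? C5-N2 and C9-C4 are the new bonds, and they close a six-membered ring of N2, C5, C8, C3, C9 and C4. C4-N2 drops to a single bond, as do C9-C3 and C8-C5, and C3-C8 rises to a double bond. The step drawn here, read from left to right, is a hetero-Diels-Alder reaction of a diene with a heterodienophile.

How hard should this be, judged from the structures alone? The forecaster thought that no conformational penalty would apply to this diene. The forecaster judged the imine a weak partner with no electron-withdrawing group on carbon or nitrogen. It expected a moderate frontier-orbital gap. The barrier was expected to exceed that of a diene with an activated alkene.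

How much energy should the step release? The forecaster reasoned that trading three pi bonds for two sigma bonds and one ring pi bond should be strongly downhill. It argued that the new double bond inside the four-membered ring would cost energy. It assumed that a carbon-nitrogen single bond would be worth less than a carbon-carbon one. The forecaster concluded that the step should be exothermic but not dramatically so.

How high is the barrier? The level is ωB97M-V/def2-TZVP//B3LYP-D3(BJ)/def2-SVP in the gas phase, the energies are given in electronic energy and a barrier is counted from the separated molecules, unless something else is named. The calculation finds a 25.9 kcal/mol barrier at ωB97M-V/def2-TZVP//B3LYP-D3(BJ)/def2-SVP in the gas phase, in electronic energy, above the separated molecules. The blind forecast of 27.0 kcal/mol for the barrier in electronic energy above the separated molecules at ωB97M-V/def2-TZVP//B3LYP-D3(BJ)/def2-SVP in the gas phase proved 1.1 kcal/mol too high, which counts as a hit.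

What does this barrier become in the other kinds of energy? With zero-point energy the step has a 27.9 kcal/mol barrier at ωB97M-V/def2-TZVP//B3LYP-D3(BJ)/def2-SVP in the gas phase, in electronic energy with zero-point energy, above the separated molecules. Enthalpy brings a 27.2 kcal/mol barrier at ωB97M-V/def2-TZVP//B3LYP-D3(BJ)/def2-SVP in the gas phase, in enthalpy, above the separated molecules. Harmonic free energy gives a 41.1 kcal/mol barrier at ωB97M-V/def2-TZVP//B3LYP-D3(BJ)/def2-SVP in the gas phase, in free energy (harmonic, 1 atm), above the separated molecules. The barrier, counted from the separated molecules, rises by 15.2 kcal/mol when free energy (harmonic, 1 atm) takes the place of electronic energy at B3LYP-D3(BJ)/def2-SVP in the gas phase. With low modes after Grimme the figure is a 41.3 kcal/mol barrier at ωB97M-V/def2-TZVP//B3LYP-D3(BJ)/def2-SVP in the gas phase, in free energy (low modes after Grimme, 1 atm), above the separated molecules.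

Which reference state applies? The standard state is the reference concentration of every species to which a free energy refers, a fixed pressure for a gas and a fixed molarity for dissolved molecules. Referred to the molar state, the step has a 39.2 kcal/mol barrier at ωB97M-V/def2-TZVP//B3LYP-D3(BJ)/def2-SVP in the gas phase, in free energy (harmonic, 1 M), above the separated molecules. Low modes after Grimme then bring a 39.4 kcal/mol barrier at ωB97M-V/def2-TZVP//B3LYP-D3(BJ)/def2-SVP in the gas phase, in free energy (low modes after Grimme, 1 M), above the separated molecules.

Where does the step lead? The path ends with a reaction energy of -24.5 kcal/mol at ωB97M-V/def2-TZVP//B3LYP-D3(BJ)/def2-SVP in the gas phase, in electronic energy, between the minima at the two ends of the path. Its geometry method gives a reaction energy of -21.8 kcal/mol at B3LYP-D3(BJ)/def2-SVP in the gas phase, in electronic energy, between the minima at the two ends of the path. The two sides have a reaction energy of -28.2 kcal/mol at ωB97M-V/def2-TZVP//B3LYP-D3(BJ)/def2-SVP in the gas phase, in electronic energy, between the separate, relaxed molecules of the two sides. The blind forecast of -21.0 kcal/mol for the reaction energy in electronic energy between the separate, relaxed molecules of the two sides at ωB97M-V/def2-TZVP//B3LYP-D3(BJ)/def2-SVP in the gas phase proved 7.2 kcal/mol too high.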